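Let us begin with what we can read off the drawing, `CO[C:5](=[CH2:9])[O:4][CH2:6][C:2](c1cccc(Cl)c1)=[CH2:1]`. C5 carries a methoxy group and is double-bonded to the methylene end C9. The same carbon holds O4, and O4 is bonded to the methylene carbon C6. C6 sits on C2, which carries a phenyl ring with a chlorine on it and is double-bonded to the methylene end C1. So the methoxy group and the ring stand on C5 and C2, and C9, C6 and C1 bear hydrogens and nothing else.

Now we draw the change itself: `CO[C:5](=[CH2:9])[O:4][CH2:6][C:2](c1cccc(Cl)c1)=[CH2:1]>>CO[C:5]([CH2:9][CH2:1][C:2](c1cccc(Cl)c1)=[CH2:6])=[O:4]`. C9-C1 forms as a new bond and O4-C6 breaks. C5-O4 rises to a double bond and C9-C5 drops to a single bond. On the other side of the array, C6-C2 rises to a double bond and C2-C1 drops to a single bond. What we get is `[CH2:6]=[C:2]([CH2:1][CH2:9][C:5](=[O:4])OC)c1cccc(Cl)c1`, with C5 now in an ester group, C9 and C1 linking C5 to C2, and C6 as the new methylene end on C2.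

So where is the fork? Both paths make and break the same bonds, and at the saddle point C9, C5, O4, C6, C2 and C1 form a ring of six atoms. On the chair path those six atoms lie roughly as in the chair form of cyclohexane. On the boat path they lie roughly as in its boat form.

From the structures alone the forecaster reasoned that the boat would bring C9 and C1 over each other in an eclipsed fashion. It reasoned that the boat would also push the groups on C5 and C2 into closer contact. The forecaster judged that the hydrogens alone on C9 and C1 would keep the gap moderate. The forecaster expected that the chair path would lie below the boat path.

A word on the energies we write up from here: unless something else is named, an energy here is an electronic energy at ωB97M-V/def2-TZVP on geometries from B3LYP-D3(BJ)/def2-SVP in the gas phase and a barrier is counted from the reactant at its lowest located minimum. On the two barriers, the blind forecast that the chair path would have the lower barrier holds: the barrier in electronic energy above the reactant at its lowest located minimum at ωB97M-V/def2-TZVP//B3LYP-D3(BJ)/def2-SVP in the gas phase on the chair path, 23.2 kcal/mol, is lower than that on the boat path, 26.2 kcal/mol. The blind forecast of 3.5 kcal/mol for the gap by which the chair path would lie below the other, both barriers taken in electronic energy above the reactant at its lowest located minimum at ωB97M-V/def2-TZVP//B3LYP-D3(BJ)/def2-SVP in the gas phase, came out 0.5 kcal/mol too large, which counts as a hit.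

Now we walk to each saddle point. To talk about how far a bond has come, we note that bond orders are Wiberg bond orders in the IAO basis, at B3LYP-D3(BJ)/def2-SVP. On the chair path the optimised structure has C9-C1 at 2.39 Å and O4-C6 at 1.81 Å at the chair transition state. The boat path shows C9-C1 at 2.47 Å and O4-C6 at 1.82 Å at the boat transition state. Along the path itself, the transition state is early in both paths. The two paths are about the same in the O4-C6 distance and the mean share of their change in bond order that the two forming and breaking bonds have made, all at the transition state. Now the balance between the changing bonds: the synchronicity at the boat transition state, 0.74, is smaller than that at the chair transition state, 0.80. Inside the boat structure, at the boat transition state, C9-C1 is less advanced than O4-C6.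

Back to the energies on the board. The chair path is favoured over the boat path, of the paths computed: the barrier in electronic energy above the reactant at its lowest located minimum at ωB97M-V/def2-TZVP//B3LYP-D3(BJ)/def2-SVP in the gas phase of the boat path lies 3.0 kcal/mol above that of the chair path. For the method behind our geometries, the barrier in electronic energy above the reactant at its lowest located minimum at B3LYP-D3(BJ)/def2-SVP in the gas phase on the boat path, 21.5 kcal/mol, is higher than that on the chair path, 19.5 kcal/mol. Both paths end in the same drawn product, and the reaction energy in electronic energy between the reactant and the product, each at its lowest located minimum at ωB97M-V/def2-TZVP//B3LYP-D3(BJ)/def2-SVP in the gas phase on the chair path, -36.7 kcal/mol, and that on the boat path, -37.0 kcal/mol, are about the same.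

Does the barrier go along with the C9-C1 distance at the transition state?

In this pair the lower barrier in electronic energy above the reactant at its lowest located minimum at ωB97M-V/def2-TZVP//B3LYP-D3(BJ)/def2-SVP in the gas phase goes with the shorter C9-C1 distance at the transition state.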